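In `CC[C:1]([CH:9]=[CH2:6])=[CH2:7]` an ethyl group sits on C1, which stands between the methylene end C7 and C9, and C9 carries the methylene end C6. In `C[C:3](C(=O)C(F)(F)F)=[CH2:4]` C3 bears a methyl group and a trifluoroacetyl group, and C4 is a methylene end. The whole step is drawn as `CC[C:1]([CH:9]=[CH2:6])=[CH2:7].C[C:3](C(=O)C(F)(F)F)=[CH2:4]>>CC[C:1]1=[CH:9][CH2:6][C@:3](C)(C(=O)C(F)(F)F)[CH2:4][CH2:7]1`. As drawn, from left to right, this step is a Diels-Alder reaction. Two bonds form, C6-C3 and C7-C4, and a six-membered ring closes. C9-C1 gains double-bond character, while C6-C9, C1-C7 and C3-C4 each drop to a single bond. The transition state is exo, with the carbonyl of the trifluoroacetyl group s-cis to the C3-C4 double bond.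

The forecaster reasoned that the trifluoromethyl ketone would lower the vacant orbital of the alkene. That should make the alkene a good partner for the ethyl-substituted diene and should bring the barrier down. The quaternary carbon at C3 should push the barrier up again. The forecaster argued that turning two pi bonds into two sigma bonds would make the reaction strongly exothermic. Losing the conjugation of the ketone with the alkene should cost something, but the stronger sigma framework should outweigh that loss.

Throughout, energies are given in electronic energy at ωB97M-V/def2-TZVP//B3LYP-D3(BJ)/def2-SVP in the gas phase and a barrier is counted from the separated molecules, unless something else is named. The calculation places the saddle point at a 16.3 kcal/mol barrier above the separated molecules, in electronic energy at ωB97M-V/def2-TZVP//B3LYP-D3(BJ)/def2-SVP in the gas phase. The blind forecast of 19.0 kcal/mol for the barrier in electronic energy above the separated molecules at ωB97M-V/def2-TZVP//B3LYP-D3(BJ)/def2-SVP in the gas phase turned out 2.7 kcal/mol too high. Zero-point motion gives a 17.8 kcal/mol barrier above the separated molecules, in electronic energy with zero-point energy at ωB97M-V/def2-TZVP//B3LYP-D3(BJ)/def2-SVP in the gas phase. Thermal corrections give a 17.3 kcal/mol barrier above the separated molecules, in enthalpy at ωB97M-V/def2-TZVP//B3LYP-D3(BJ)/def2-SVP in the gas phase. Going on to the free energy leads to a 30.7 kcal/mol barrier above the separated molecules, in free energy (harmonic, 1 atm) at ωB97M-V/def2-TZVP//B3LYP-D3(BJ)/def2-SVP in the gas phase. The treatment of low modes after Grimme gives each vibration an entropy between that of a harmonic oscillator and that of a free rotor, the softer the vibration, the closer to the rotor, while zero-point energy and enthalpy stay harmonic. This treatment yields a 31.7 kcal/mol barrier above the separated molecules, in free energy (low modes after Grimme, 1 atm) at ωB97M-V/def2-TZVP//B3LYP-D3(BJ)/def2-SVP in the gas phase. A change of standard state gives a 28.8 kcal/mol barrier above the separated molecules, in free energy (harmonic, 1 M) at ωB97M-V/def2-TZVP//B3LYP-D3(BJ)/def2-SVP in the gas phase. Its counterpart with the low modes treated after Grimme is a 29.8 kcal/mol barrier above the separated molecules, in free energy (low modes after Grimme, 1 M) at ωB97M-V/def2-TZVP//B3LYP-D3(BJ)/def2-SVP in the gas phase.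

The count can also start from the minimum that the two molecules form on meeting. This zero gives a 17.2 kcal/mol barrier above the complex of the two partners, in electronic energy at ωB97M-V/def2-TZVP//B3LYP-D3(BJ)/def2-SVP in the gas phase. On the free-energy scale it gives a 20.9 kcal/mol barrier above the complex of the two partners, in free energy (harmonic, 1 M) at ωB97M-V/def2-TZVP//B3LYP-D3(BJ)/def2-SVP in the gas phase.

The step carries a reaction energy of -42.5 kcal/mol between the minima at the two ends of the path, in electronic energy at ωB97M-V/def2-TZVP//B3LYP-D3(BJ)/def2-SVP in the gas phase. The path also shows a reaction energy of -39.7 kcal/mol between the minima at the two ends of the path, in electronic energy at B3LYP-D3(BJ)/def2-SVP in the gas phase. The molecules show a reaction energy of -45.0 kcal/mol between the separate, relaxed molecules of the two sides, in electronic energy at ωB97M-V/def2-TZVP//B3LYP-D3(BJ)/def2-SVP in the gas phase. The blind forecast of -40.0 kcal/mol for the reaction energy in electronic energy between the separate, relaxed molecules of the two sides at ωB97M-V/def2-TZVP//B3LYP-D3(BJ)/def2-SVP in the gas phase turned out 5.0 kcal/mol too high.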